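`O=[N+]([O-])c1ccc([C:6]#[C:5][CH2:1][O:9][CH:8]=[CH2:3])cc1`

Start with the ring of atoms in which the bonds change: C1, C5, C6, C3, C8 and O9. In the reactant `O=[N+]([O-])c1ccc([C:6]#[C:5][CH2:1][O:9][CH:8]=[CH2:3])cc1` you can walk along a chain, from the alkyne carbon C6 to C5, on to the methylene carbon C1, over the ether oxygen O9 to C8, and out to the vinyl end C3. What closes that chain? The new bond C3-C6 forms, and at the saddle point the reacting atoms make a ring of six atoms. On the opposite side of that ring, O9-C1 breaks.

What do the four remaining bonds do? Read them off the product `O=[N+]([O-])c1ccc([C:6]([CH2:3][CH:8]=[O:9])=[C:5]=[CH2:1])cc1`. C8-O9 rises to a double bond, which gives the aldehyde group. C3-C8 drops to a single bond. C1-C5 rises to a double bond, while the triple bond C5-C6 drops to a double bond, so C5 ends as the middle carbon of an allene. The nitrophenyl group stays on C6 throughout and takes no part in the ring.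

Now you need an energy, and an energy needs a convention. Here it is: barriers are counted from the reactant at its lowest located minimum; unless something else is named they are given in electronic energy, in the gas phase, at B3LYP-D3(BJ)/def2-SVP. The saddle point and the minima on both sides were optimised at B3LYP-D3(BJ)/def2-SVP, and every other level is a single point on those structures.

Two questions are open. What does going to each of the other two levels do to the barrier, and by how much? How high is the barrier itself at each level?

Take the shifts before anything else. In the calculation, set against B3LYP-D3(BJ)/def2-SVP, M06-2X/6-311+G(d,p)//B3LYP-D3(BJ)/def2-SVP raises the barrier, counted from the reactant at its lowest located minimum, by 4.6 kcal/mol, both in electronic energy in the gas phase. For the remaining level, set against B3LYP-D3(BJ)/def2-SVP, ωB97M-V/def2-TZVP//B3LYP-D3(BJ)/def2-SVP raises the barrier, counted from the reactant at its lowest located minimum, by 4.3 kcal/mol, both in electronic energy in the gas phase.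

Then come the barriers themselves, in the same order of levels: keeping the structures of the saddle point and of the minima on both sides as B3LYP-D3(BJ)/def2-SVP gave them, the barrier in electronic energy above the reactant at its lowest located minimum in the gas phase is 29.7 kcal/mol at B3LYP-D3(BJ)/def2-SVP, 34.3 kcal/mol at M06-2X/6-311+G(d,p) and 34.0 kcal/mol at ωB97M-V/def2-TZVP.

And how does the product stand against the reactant? At the geometry's own level the computation yields a reaction energy of -21.8 kcal/mol in electronic energy between the separate, relaxed molecules of the two sides at B3LYP-D3(BJ)/def2-SVP in the gas phase. The next level has a reaction energy of -19.3 kcal/mol in electronic energy between the separate, relaxed molecules of the two sides at M06-2X/6-311+G(d,p)//B3LYP-D3(BJ)/def2-SVP in the gas phase. You close the set with a reaction energy of -20.7 kcal/mol in electronic energy between the separate, relaxed molecules of the two sides at ωB97M-V/def2-TZVP//B3LYP-D3(BJ)/def2-SVP in the gas phase.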